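What has to happen to the bonds in `Br[C:9]#[N+:5][O-:8].COC[C:2](C(=O)OC)=[CH2:1]>>COC[C@:2]1(C(=O)OC)[C:9](Br)=[N:5][O:8][CH2:1]1`, and how high is the barrier to it?

Start with the bonds that have to be made: C9-C2 and O8-C1. Those two bonds form, and no bond in the drawing is lost entirely. C9-N5 is drawn as a triple bond on the left and as a double bond on the right, and C2-C1 drops to a single bond.

Now read the two partners. On the left, C9 carries the bromine and is triple-bonded to N5, which bears a formal positive charge. N5 in turn holds O8, which bears a formal negative charge. So C9, N5 and O8 make a chain of three atoms, with C9 and O8 as its two ends. The other partner has its double bond between C1, a methylene end, and C2, which carries a methoxymethyl group and a methyl ester group.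

Each end of the chain meets one end of that double bond: C9 joins the substituted carbon C2, and O8 joins the methylene carbon C1. Walk round the product from C2 and you pass C9, N5, O8 and C1 and come back to C2, so the product as drawn has a ring of five atoms. In that ring C9 still carries the bromine, and the drawing shows no formal charge on N5 or O8. C2 now holds four different groups, the methoxymethyl group, the ester group, C9 and C1, and the product is drawn with one configuration at that carbon.

At the saddle point of this step the reacting atoms form a ring of five atoms, and the ester carbonyl group is s-trans to the reacting C2-C1 double bond.

Each number in a solvent rests on single points at the gas-phase geometries, in electronic energy at B3LYP-D3(BJ)/def2-SVP, and is set against the gas phase; the barrier is counted from the complex of the two partners; up to 0.5 kcal/mol counts as about the same.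

For this saddle point the calculation finds a barrier of 11.0 kcal/mol in the gas phase.

In acetonitrile the conductor-like model raises the barrier by 0.5 kcal/mol and SMD lowers it by 0.1 kcal/mol: both count as about the same as in the gas phase.

In toluene the conductor-like model raises the barrier by 0.2 kcal/mol and SMD leaves it unchanged to the tenth of a kcal/mol: both count as about the same as in the gas phase.

Between the two solvents in the conductor-like model the barrier differs by 0.3 kcal/mol, which counts as about the same.

Charges are IAO charges.

The labelled atoms are the bromine-bearing carbon C9, the nitrogen N5 and the oxygen O8 of the chain, with the methylene carbon C1 and the substituted carbon C2 of the other partner; at them C9-C2 and O8-C1 form, C9-N5 goes from a drawn triple bond to a drawn double bond, and C2-C1 drops to a single bond.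

At the transition state the labelled atoms bear 0.28 e less charge, signs aside, than at the reactant end of the path.

Of every 100 steps computed alike whose labelled atoms bear over 0.10 e less charge, signs aside, at the transition state, acetonitrile in the conductor-like model lowers the barrier in 31, leaves it about the same in 37 and raises it in 32: this step is one of the 37 with about the same barrier; in SMD acetonitrile leaves this step's barrier about the same.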